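Two drawings, and nothing on trust: the first reaction, `[H]/N=C(\C[CH:11]=[O:3])[CH:1]([OH:6])[CH3:9]>>[H]/N=C(\C[CH:11]([OH:3])[CH3:9])[CH:1]=[O:6]`, and the second reaction, `[H]/N=C(\C)[NH:7][O:4][CH2:8]C>>[H]/N=C(\C)[N@H+:7]([O-:4])[CH2:8]C`. Which of the two has the higher barrier, the molecule that hands a methyl group and a hydrogen from its alcohol end to its aldehyde end or the molecule that shifts an ethyl group from oxygen to the neighbouring nitrogen, and does the gap between them come out the same in electronic energy and in free energy?

Begin by counting atoms in the first reaction, with no help from anything except the drawing. The reactant holds eight heavy atoms, no ring and no formal charge. At its heart stands an imine carbon, double-bonded to a nitrogen that bears one hydrogen. That carbon has two arms. One arm is a methylene group leading to C11, an aldehyde carbon with its double bond to O3 and one hydrogen of its own. The other arm is C1, and C1 carries four partners: the imine carbon, one hydrogen, the hydroxyl oxygen O6 and the methyl carbon C9. H6 is the hydrogen on O6. The molecule therefore holds an aldehyde and a secondary alcohol, with a methylene group between the imine carbon and the aldehyde and nothing between the imine carbon and the alcohol carbon.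

Now cross the arrow and check what has moved. C9 stands on C11 at the end, and the former H6 stands on O3. Two bonds form and two break, and the labels say which. C11-C9 forms, and C9-C1 breaks. O3-H6 forms, and O6-H6 breaks. Two other bonds change order without forming or breaking: C1-O6 rises to a double bond, and C11-O3 drops to a single bond. What stands on the right that was missing on the left is an aldehyde sitting directly on the imine carbon and a secondary alcohol one methylene group away from it. The two oxygen-bearing ends have traded roles, while the imine group and its hydrogen stand as they stood. C1 and C11 each keep their own hydrogen throughout. The transition state in the calculation has the reacting atoms in a ring of six atoms, and the six are the ones just named: C1, O6, H6, O3, C11 and C9.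

The second reaction needs its own count. Its reactant holds seven heavy atoms, again with no ring and no formal charge. Here too an imine carbon bears a nitrogen with one hydrogen, and it carries a plain methyl group as well. Its third partner is N7, which has a hydrogen of its own and is joined to O4. O4 in turn is joined to C8, the methylene carbon of an ethyl group. The chain of heavy atoms runs from the imine carbon through N7 and O4 into the ethyl group. Across the arrow the ethyl group has changed its seat. C8-N7 forms, and C8-O4 breaks. One bond forms and one breaks, and that is the whole list. N7 and O4 stay joined, the hydrogen on N7 stays where it is, and the two hydrogens on C8 go with their carbon. On the right N7 has four partners: the imine carbon, its hydrogen, O4 and C8. It carries a formal positive charge, and O4, now bound to N7 alone, carries a formal negative charge. What is there at the end that was missing at the start is this pair of opposite formal charges on neighbouring atoms, in a molecule that stays neutral overall.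

Now set the drawings next to each other and keep to what they show. Both molecules hold the same imine group with its hydrogen, and neither reaction touches it. In both a carbon group travels whole, a methyl group in the first reaction and an ethyl group in the second reaction. The methyl group leaves carbon and arrives at carbon; the ethyl group leaves oxygen and arrives at nitrogen. The first reaction rewrites the two oxygen ends of its molecule, with an aldehyde and an alcohol on each side of the arrow. The second reaction keeps its one oxygen on the same nitrogen and takes away its carbon partner. The first reaction ends uncharged at every atom, and the second reaction ends with the charge pair. The first reaction's list of forming and breaking bonds runs to four entries, the second reaction's to two. Read across, in the first reaction a hydrogen is among the atoms whose bonds form or break, in the second reaction none is; both start from one molecule and end as one; the two are paired because their electronic barriers lie within 5.0 kcal/mol, their heavy atoms within three, they share no molecule and are not of one class.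

Every atom named so far can be recounted against the two drawings, and I have recounted each of them. All barriers here stand at ωB97M-V/def2-TZVP on geometries from B3LYP-D3(BJ)/def2-SVP in the gas phase; each barrier is counted from the minimum at the reactant end of the path. A frequency calculation at B3LYP-D3(BJ)/def2-SVP gives the zero-point and thermal terms; the temperature is 298.15 K. Start with the molecule that trades its alcohol and aldehyde ends, then take the one that walks its ethyl group from oxygen to nitrogen. For the first reaction, in kcal/mol: 70.5 in electronic energy, 66.3 with zero-point energy, 65.9 as an enthalpy, 67.5 as a free energy (harmonic, 1 atm), 67.0 as a free energy (low modes after Grimme, 1 M). The barrier of the second reaction, kind by kind, in kcal/mol: 74.7 (electronic energy), 72.6 (with zero-point energy), 72.6 (enthalpy), 72.6 (free energy, harmonic, 1 atm), 72.6 (free energy, low modes after Grimme, 1 M).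

Each arrow runs from one drawn molecule to one drawn molecule, and every atom on the left reappears on the right. A move of the standard state from 1 atm to 1 M changes neither free-energy barrier: one species goes in and one saddle point comes out in each reaction. Apart from the standard state, the last step moves the first reaction's barrier by -0.5 and the second's by 0.0 kcal/mol: the low modes' treatment after Grimme.

The second reaction's barrier is the higher in both: by 4.2 kcal/mol in electronic energy and by 5.6 kcal/mol in free energy (low modes after Grimme, 1 M), a gap wider by 1.4 kcal/mol. Zero-point energy gives -2.1, the step to enthalpy -0.4, the step to free energy +1.6 and the last step -0.5 kcal/mol to the first reaction's barrier less the second's: in sum -1.4 kcal/mol, from -4.2 kcal/mol in electronic energy to -5.6 kcal/mol in free energy (low modes after Grimme, 1 M); a plus raises the first reaction's barrier against the second's. The largest of the four parts is that of zero-point energy; in 74 of every 100 pairs of this kind (a hydrogen at the changing bonds in one reaction alone; both from one molecule to one) drawn as this one is, computed alike, in which one step leads at all, the same step leads; the parts of zero-point energy and of the step to free energy have opposite signs. With zero-point energy the first reaction's barrier changes by -4.2 and the second reaction's by -2.1 kcal/mol: the lower step, by 2.1 kcal/mol, is the first reaction's.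

O6-H6 sits in the hydroxyl group on C1, at the alcohol end of the molecule that hands its methyl group across. Above 2,500 cm-1 the first reaction has nine modes in the reactant and eight at the saddle point, the second ten and ten; in both the first count equals the number of bonds to hydrogen atoms; in the first reaction one bond to hydrogen breaks, O6-H6, and one such mode is missing at the saddle point; in the second reaction none breaks and none is missing. The methyl hydrogens in both drawings stay on their carbons from start to finish, and their bends count under everything else. Of the two zero-point steps the modes above 2,500 cm-1 give -4.8 in the first reaction and 0.0 kcal/mol in the second, 4.8 kcal/mol apart, the lower in the first reaction; all other modes together give +0.6 in the first and -2.1 kcal/mol in the second. Of all the hydrogens in the two drawings, one changes partner, the one that passes between two oxygens. In this pair, as in 79 of 100 of its kind, the lower zero-point step is that of the reaction with a hydrogen among the atoms whose bonds form or break; here every pair of the kind is counted, whichever step leads, and only the two zero-point steps are compared. Stretches of bonds to hydrogen make up the modes above 2,500 cm-1; the first reaction's saddle point has one such stretch fewer than the reactant, that of the bond to hydrogen that breaks, and that stretch's zero-point energy comes off the barrier; of the 4.8 kcal/mol that the modes above 2,500 cm-1 put between the two zero-point steps, all other modes together take back 2.7 kcal/mol.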